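Notes to self on the ring closure of `C/[C:6](O)=[C:5](/N)N[C:3](N)=[O:8]` to `C[C:6]1(O)[O:8][C:3]2(N)N[C:5]21N`.

The ring in which everything happens has four atoms: C3, C5, C6 and O8. In the reactant only two of its edges exist as bonds. C5-C6 is the double bond of the alkene, with the methyl and hydroxyl groups on C6 and an amino group on C5. C3-O8 is the carbonyl of the urea part, and C3 also carries an amino group. The two pieces are tied by one nitrogen that sits between C5 and C3 and stays bonded to both throughout.

To reach the product, the other two edges must be made. C3-C5 forms, and with the bridging nitrogen that gives a three-membered ring. C6-O8 forms, and that gives the four-membered ring with oxygen in it. In the drawn product C5-C6 drops to a single bond, and C3-O8 drops to a single bond as well. The product is a bicycle whose two rings share the C3-C5 edge.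

Questions to carry along the path. Where do the atoms of the two new bonds stand at the start of the stretch in which the bonds change, and what is the energy there? Do the two new bonds close together, or one after the other? Where on the path is the transition state? How high is the barrier?

Conventions, so I need not look them up again: the bond orders are of Wiberg's kind, in the IAO basis, and what follows is electronic energy at B3LYP-D3(BJ)/def2-SVP in the gas phase wherever nothing else is named, with each barrier counted from the minimum at the reactant end of the path.

Start at the reactant end and look at the two gaps across the four-atom ring. According to the calculation, 1% into the stretch of the path in which the bonds change, the electronic energy at B3LYP-D3(BJ)/def2-SVP in the gas phase stands at 47.1 kcal/mol above the minimum at the reactant end of the path; C3-C5 is 2.21 Å long (bond order 0.02), C6-O8 is 2.15 Å long (0.09).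

Next thing to watch is the middle of the stretch, again with both gaps side by side and the energy next to them. There the calculation gives the following state of the molecule: 49% into that stretch the energy stands at 78.4 kcal/mol; C3-C5 is 2.15 Å long (bond order 0.15), C6-O8 is 1.60 Å long (0.65).

Now the question of sequence. As the calculation has it, along the path C3-C5 lags behind C6-O8.

Where is the top? The calculation finds that the transition state lies at 69% of the stretch of the path in which the bonds change. At that very point, 69% into the stretch of the path in which the bonds change, the electronic energy at B3LYP-D3(BJ)/def2-SVP in the gas phase stands at 81.7 kcal/mol above the minimum at the reactant end of the path; C3-C5 is 1.93 Å long (bond order 0.41), C6-O8 is 1.52 Å long (0.78).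

That leaves the height of the top. For the path itself the calculation gives a barrier of 81.7 kcal/mol in electronic energy above the minimum at the reactant end of the path at B3LYP-D3(BJ)/def2-SVP in the gas phase. A single-point energy on the same geometries gives a barrier of 77.1 kcal/mol in electronic energy above the minimum at the reactant end of the path at ωB97M-V/def2-TZVP//B3LYP-D3(BJ)/def2-SVP in the gas phase.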